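Question: which bonds change between the two sides of `CCOC(=O)[C:9]#[N+:7][S-:5].C[C:2](C)=[CH:6]OC(F)(F)F>>CCOC(=O)[C:9]1=[N:7][S:5][C@H:6](OC(F)(F)F)[C:2]1(C)C`, and what stands at the reacting atoms?

Answer: on the left, C9 of the sulfur-bearing molecule carries an ethyl ester group, while in its partner C2 carries two methyl groups and C6 carries one hydrogen and a trifluoromethoxy group.

The step drawn here, read from left to right, is a 1,3-dipolar cycloaddition of a nitrile sulfide to an alkene.

The sulfur-bearing molecule is an open chain of three reacting atoms: C9, triple-bonded to N7, then S5, with a formal positive charge on N7 and a formal negative charge on S5. Its partner is an alkene whose double bond joins C2 and C6. The right side holds one molecule, a five-membered ring made of C9, N7, S5, C6 and C2, and it carries neither formal charge. Two bonds form. The new bond C9-C2 joins the ester-bearing carbon of the chain to the alkene carbon with the two methyl groups. The new bond S5-C6 joins the sulfur end of the chain to the alkene carbon with the trifluoromethoxy group. C9-N7, triple on the left, is double on the right, and C2-C6 drops to a single bond. C6 is drawn on the right as a stereocentre with one defined configuration.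

Both reaction energies are differences between the separate, relaxed molecules of the two sides, product side less reactant side; the class is one in which two molecules become one; everything here is at B3LYP-D3(BJ)/def2-SVP in the gas phase, the geometries and harmonic frequencies too; 298.15 K, every species an ideal gas at 1 atm.

In electronic energy the reaction energy is -45.6 kcal/mol, in free energy -27.4 kcal/mol: this step's correction comes to +18.2 kcal/mol.

By itself the entropy term is +15.9 kcal/mol: of two molecules' translation and rotation only one molecule's is left in the product; beside the entropy term stands +2.3 kcal/mol of zero-point energy and thermal enthalpy.

Whatever the class, over 22,021 computed steps in which two molecules become one, the largest with 28 non-hydrogen atoms, the median correction is +18.1 kcal/mol, four in five from +16.1 kcal/mol to +19.7 kcal/mol; for a similar step of a class not counted here: add 18.1 kcal/mol to its electronic reaction energy; margin 2.0 kcal/mol. That count is mostly of cycloadditions, though, and a whole class of any kind can lie outside its margin, often at about 15 kcal/mol.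

Set apart as this class, 792 counted steps show a median correction of +17.5 kcal/mol, with +16.2 kcal/mol to +18.8 kcal/mol for four in five; this step lies inside that range.

On a further step of the class the estimate of the reaction energy in free energy is its electronic reaction energy plus 17.5 kcal/mol, give or take 1.3 kcal/mol, that range's farthest reach from its median; the margins told here describe the correction's spread, not the reaction energy's accuracy.

Here the rule by the count of molecules yields -27.5 kcal/mol and the calculation -27.4 kcal/mol: a gap of 0.1 kcal/mol, inside that rule's margin of 2.0 kcal/mol.

The class's rule yields -45.6 kcal/mol plus 17.5 kcal/mol, that is -28.1 kcal/mol, and leaves 0.7 kcal/mol to the computed -27.4 kcal/mol: inside the class's margin of 1.3 kcal/mol; the nearer estimate is the coarser one. B3LYP-D3(BJ)/def2-SVP puts this step's electronic reaction energy too high: on the same geometries ωB97M-V/def2-TZVP gives -56.1 kcal/mol.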